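A pentafluorophenyl group on one ring carbon and a carbonyl oxygen on the other are what sit at the reacting atoms in this one, and the whole reaction as drawn is `O=[c:9]1[o:5][n:4][c:2](-[c:7]2c(F)c(F)c(F)c(F)c2F)[o:3]1>>O=[C:9]=[O:5].Fc1c(F)c(F)[c:7]([N:4]=[C:2]=[O:3])c(F)c1F`. As drawn, from left to right, this step is a loss of carbon dioxide from a dioxazolone to an isocyanate (the Lossen type).

The reactant `O=[c:9]1[o:5][n:4][c:2](-[c:7]2c(F)c(F)c(F)c(F)c2F)[o:3]1` is a five-membered ring of C2, O3, C9, O5 and N4, with three ring heteroatoms: two oxygens and one nitrogen, and the nitrogen is bonded directly to O5. C9 lies between O3 and O5 and also carries the carbonyl oxygen, so this carbon has three oxygens on it. C2 lies between O3 and N4 and carries the one substituent on the ring, the aryl group, joined through C7. Every other carbon of that aryl ring bears a fluorine, including the two flanking C7, and the molecule has no hydrogen anywhere.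

Two ring bonds break: N4-O5 and C9-O3. That cuts the ring into two fragments, one holding C9, O5 and the carbonyl oxygen, the other holding N4, C2 and O3. Outside the ring, C7-C2 breaks as well. The one bond that forms is C7-N4, so the aryl group leaves carbon and ends up on nitrogen. N4 and C2 are bonded on both sides of the arrow.

New in the products: carbon dioxide `O=[C:9]=[O:5]`, where O5-C9 rises to a double bond and C9 bears two oxygens and nothing else, and the isocyanate `[O:3]=[C:2]=[N:4][c:7]1c(F)c(F)c(F)c(F)c1F`, where C2-O3 rises to a double bond, C2 bears just N4 and O3, and N4 bears the aryl group through C7.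

Counted from the reactant at its lowest located minimum: electronic energies, gas phase, geometries from B3LYP-D3(BJ)/def2-SVP throughout. From B3LYP/def2-SVP to B3LYP-D3(BJ)/def2-SVP this step's barrier goes from 37.8 kcal/mol to 37.5 kcal/mol: by -0.3 kcal/mol. Over 132 steps of the class, computed alike, that change has a median of -0.3 kcal/mol; its middle eight tenths run from -0.5 kcal/mol to -0.1 kcal/mol: this step lies inside that span. In eight of ten or more of these steps the class's median, added to the barrier at B3LYP/def2-SVP, gave the barrier at B3LYP-D3(BJ)/def2-SVP to within 0.2 kcal/mol: on a next step of the class computed alike allow for that much. Tried on this step: 37.5 kcal/mol expected, 37.5 kcal/mol found at B3LYP-D3(BJ)/def2-SVP: off by 0.0 kcal/mol, inside the allowance.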